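`COC(=O)[CH:4]=[N+:5]=[N-:2].CS[CH:6]=[CH2:9]`

Let us start at the board with the bonds. Two new bonds have to be made: C4-C9 forms and N2-C6 forms. Here are the two partners with their labels, `COC(=O)[CH:4]=[N+:5]=[N-:2]` and `CS[CH:6]=[CH2:9]`, and here is where they end, `COC(=O)[C@H:4]1[N:5]=[N:2][C@@H:6](SC)[CH2:9]1`.

We read off what is drawn. In the diazo ester, C4 bears the ester group and is joined to N5, and N5 is joined to the terminal nitrogen N2. In the vinyl sulfide, C6 bears the methylthio group and C9 is the methylene end. So the carbon of the diazo unit meets the methylene end, and the terminal nitrogen meets the carbon that carries sulfur. C4, N5, N2, C6 and C9 close a ring of five atoms. Inside that ring C4-N5 drops to a single bond and C9-C6 drops to a single bond. Nothing is broken outright.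

What is open? Where along the path does the transition state lie? How long are the two new bonds there, and what bond orders do they carry? How high is the barrier? Does the path run in one stage or in several?

We need conventions for this. On the bonding side, the charges are IAO charges and the bond orders are of Wiberg's kind, in the IAO basis. On the energy side, unless something else is named, an energy here is an electronic energy at B3LYP-D3(BJ)/def2-SVP in the gas phase, and a barrier is counted from the complex of the two partners.

Now we walk from the reactant end toward the product end, and we keep our eyes on the two gaps, the one between C4 and C9 and the one between N2 and C6. As for the top of the profile, the transition state comes at 38% of the stretch of the path in which the bonds change. We stop there and look at both gaps side by side: the calculation gives that 38% into the stretch of the path in which the bonds change, the electronic energy at B3LYP-D3(BJ)/def2-SVP in the gas phase stands at 22.2 kcal/mol above the complex of the two partners; C4-C9 is 2.13 Å long (bond order 0.41), N2-C6 is 2.30 Å long (0.32). On the position of this point, judged by how far the bond changes have come, the transition state is early.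

How does each new bond develop across the stretch? For the carbon-carbon bond the calculation gives that C4-C9 is half changed at 43% of the stretch of the path in which the bonds change. For the nitrogen-carbon bond it gives that N2-C6 is half changed at 51% of that stretch.

Next we move on, past the top, to the product side of the stretch, and ask again where the two ring-closing contacts stand and what the energy is. There the calculation gives that 75% into the stretch of the path in which the bonds change, the electronic energy at B3LYP-D3(BJ)/def2-SVP in the gas phase stands at 2.0 kcal/mol above the complex of the two partners; C4-C9 is 1.66 Å long (bond order 0.90), N2-C6 is 1.96 Å long (0.71).

Does anything interrupt the way from one end to the other? On this, the path has a single stage.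

That leaves the height of the climb. From the path itself the calculation gives a barrier of 22.2 kcal/mol in electronic energy above the complex of the two partners at B3LYP-D3(BJ)/def2-SVP in the gas phase. On the same geometries, the second method gives a barrier of 24.5 kcal/mol in electronic energy above the complex of the two partners at ωB97M-V/def2-TZVP//B3LYP-D3(BJ)/def2-SVP in the gas phase.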